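`COC[C@@H:4]1[O:1][CH2:2]1`

Which bonds change when a substituted oxirane rearranges in one step, and what correction and margin apply to the barrier of such a step? In the reactant a methoxymethyl group sits on C4, which also bears H4 and is bonded to the ring oxygen O1 and the ring methylene C2: `COC[C@@H:4]1[O:1][CH2:2]1>>COC[C-:4]=[O+:1][CH3:2]`. Sorted by what happens to the bonds, this step stands with steps that start from one molecule, from two public data sets, recomputed at one level, in which likewise a carbon-hydrogen bond forms, a carbon-carbon bond breaks, a carbon-hydrogen bond breaks and a carbon-oxygen single bond becomes a double bond. The sorting looks at the changing bonds and at which of them share an atom, at nothing beyond in the molecule; the members hold up to 10 non-hydrogen atoms. The reactant `COC[C@H:4]1[CH2:2][O:1]1` is an oxirane, a three-membered ring of O1, C2 and C4. C4 is its stereocentre and the one ring carbon with a substituent, while C2 is a methylene end with two hydrogens of its own. The reactant carries no formal charge. The C4-H4 bond breaks and the C2-H4 bond forms in the same step, which passes H4 from one ring carbon to the other. The C4-C2 bond breaks in the same step too, and the three-membered ring is lost. C4-O1 rises to a double bond. The product `COC[C-:4]=[O+:1][CH3:2]` is an open chain in which C2 is now a methyl group on O1, and O1 bears a formal positive charge. C4 now bears a formal negative charge, and its stereocentre is gone; the methoxymethyl group is its one carbon substituent. The two formal charges sit on neighbouring atoms and cancel over the molecule. Both barriers count from the minimum at the reactant end of the path, at B3LYP-D3(BJ)/def2-SVP, with geometries and harmonic frequencies of that level, as an ideal gas at 298.15 K and 1 atm; in this class one molecule passes through the saddle point. The Gibbs free energy of activation is the electronic barrier plus the changes in zero-point energy and thermal enthalpy, plus the entropy term, which is minus the temperature times the change in entropy. The electronic barrier of this step, 79.0 kcal/mol, becomes 75.0 kcal/mol in free energy: the correction amounts to -4.0 kcal/mol. 199 steps of the class are counted: their median correction is -4.2 kcal/mol, and four of five run from -6.1 kcal/mol to -3.2 kcal/mol; this step's correction lies inside that range. Taking 4.2 kcal/mol off the electronic barrier of each of these steps gave the one in free energy to within 1.9 kcal/mol in at least four cases in five: the margin to keep. What the median correction gives here, 74.8 kcal/mol, misses the computed 75.0 kcal/mol by 0.2 kcal/mol: inside the margin.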